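`C[CH:8]=[N+:9]=[N-:7].CO[C:4]#[CH:3]`

The ring of atoms in which the bonds change has five members at the saddle point: C8, N9, N7, C4 and C3, in the step `C[CH:8]=[N+:9]=[N-:7].CO[C:4]#[CH:3]>>CO[C:4]1=[CH:3][C@H:8](C)[N:9]=[N:7]1`. The step drawn here, read from left to right, is a 1,3-dipolar cycloaddition of a diazo compound to an alkyne. The diazo carbon C8 carries a methyl group and a hydrogen and is bonded to N9, which is bonded to the terminal nitrogen N7. The alkyne has a methoxy group on C4 and a hydrogen on C3. Two bonds form, C8-C3 and N7-C4, and each joins an end of the one molecule to an end of the other. C8-N9 drops to a single bond. The triple bond C3-C4 is drawn as a double bond in the product, a ring of five atoms that keeps the methoxy group on C4 and the methyl group on C8.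

The saddle point and the minima on both sides were optimised at B3LYP-D3(BJ)/def2-SVP. Each further level in this discussion is a single point on those structures, with the geometries left as they are. Two questions stay open from the drawing alone. How high is the barrier to forming C8-C3 and N7-C4 at each level? And how far apart do the levels put that barrier for this one saddle point?

Here the level is B3LYP-D3(BJ)/def2-SVP in the gas phase, energies are told in electronic energy and a barrier is measured from the separated molecules, save where something else is named. The step faces a barrier that comes to 11.6 kcal/mol in electronic energy above the separated molecules at B3LYP-D3(BJ)/def2-SVP in the gas phase. A single point that changes the basis set alone gives the step a barrier that comes to 13.9 kcal/mol in electronic energy above the separated molecules at B3LYP-D3(BJ)/def2-TZVP//B3LYP-D3(BJ)/def2-SVP in the gas phase. The next single point keeps that basis set and takes a different density functional, and it gives the step a barrier that comes to 13.0 kcal/mol in electronic energy above the separated molecules at PBE0-D3(BJ)/def2-TZVP//B3LYP-D3(BJ)/def2-SVP in the gas phase.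

Now the reaction energies, for the same three levels and the same structures. The passage from the two molecules to the ring has a reaction energy that comes to -65.7 kcal/mol in electronic energy between the separate, relaxed molecules of the two sides at B3LYP-D3(BJ)/def2-SVP in the gas phase. The single point that changes the basis set alone returns a reaction energy that comes to -61.3 kcal/mol in electronic energy between the separate, relaxed molecules of the two sides at B3LYP-D3(BJ)/def2-TZVP//B3LYP-D3(BJ)/def2-SVP in the gas phase. With the other density functional on that basis set, the step has a reaction energy that comes to -71.9 kcal/mol in electronic energy between the separate, relaxed molecules of the two sides at PBE0-D3(BJ)/def2-TZVP//B3LYP-D3(BJ)/def2-SVP in the gas phase.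

That leaves the distance between the levels, counted against the level at which the structures were optimised. For the change of basis set, from B3LYP-D3(BJ)/def2-SVP to B3LYP-D3(BJ)/def2-TZVP//B3LYP-D3(BJ)/def2-SVP the barrier, counted from the separated molecules, rises by 2.3 kcal/mol; both barriers are in electronic energy in the gas phase. For the single point with the other density functional, from B3LYP-D3(BJ)/def2-SVP to PBE0-D3(BJ)/def2-TZVP//B3LYP-D3(BJ)/def2-SVP the barrier, counted from the separated molecules, rises by 1.4 kcal/mol; both barriers are in electronic energy in the gas phase.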